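In `C/[N+:6]([CH2-:3])=[CH:7]/C.c1coc(C[C:5]#[CH:1])n1>>C[N:6]1[CH2:3][CH:1]=[C:5](Cc2ncco2)[C@H:7]1C`, one partner offers a chain of three atoms, C3, N6 and C7. C3 is a methylene end with a formal negative charge and two hydrogens. N6 carries a formal positive charge and a methyl group. C7 is joined to N6 by a double bond and bears a methyl group and one hydrogen. The other partner, `[CH:1]#[C:5]Cc1ncco1`, offers a triple bond between C5 and C1. C1 is the terminal carbon and holds one hydrogen. C5 bears a methylene group, and this group links the triple bond to an oxazole ring, at the carbon between the ring's oxygen and its nitrogen. As drawn, C3 meets the terminal carbon C1, and C7 meets C5, the carbon with the substituent.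

The step drawn here, read from left to right, is a 1,3-dipolar cycloaddition of an azomethine ylide to an alkyne.

Two bonds form, C7-C5 and C3-C1. C7-N6 drops to a single bond. The product, `C[C@@H:7]1[C:5](Cc2ncco2)=[CH:1][CH2:3][N:6]1C`, has a ring of five atoms, N6, C3, C1, C5 and C7, with a double bond between C1 and C5. The formal charges are gone. N6 and C7 each keep their methyl group, C5 keeps the methylene group with the oxazole ring, and C7 now bears four different groups. The oxazole ring stands outside the new ring.

For the path, unless the sentence names something else, read every energy as electronic energy at B3LYP-D3(BJ)/def2-SVP in the gas phase and every barrier as measured from the complex of the two partners. By bond order is meant the Wiberg bond order in the IAO basis.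

Where along the path does the transition state lie? 26% of the stretch of the path in which the bonds change lies before the transition state. How far have the two forming bonds come there? Early or late is judged here by the bond orders: on average the two forming bonds have come 20% of their way at the transition state (early under 40%, late over 60%), which makes it early; the place on the way, in per cent of the stretch, is a second measure. The pairs of atoms to look at are C7 with C5 and C3 with C1. 26% into the stretch of the path in which the bonds change, the electronic energy at B3LYP-D3(BJ)/def2-SVP in the gas phase stands at 4.6 kcal/mol above the complex of the two partners; C7-C5 is 2.53 Å long (bond order 0.20), C3-C1 is 2.46 Å long (0.24).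

How high is the barrier? The step faces a barrier of 4.6 kcal/mol at B3LYP-D3(BJ)/def2-SVP in the gas phase, in electronic energy, above the complex of the two partners, beside a barrier of 5.9 kcal/mol at ωB97M-V/def2-TZVP//B3LYP-D3(BJ)/def2-SVP in the gas phase, in electronic energy, above the complex of the two partners.

Along the path the bonds change in one stage. The same two pairs of atoms, C7 with C5 and C3 with C1, are the ones to read on the descent. 97% into the stretch of the path in which the bonds change, the electronic energy at B3LYP-D3(BJ)/def2-SVP in the gas phase stands at 62.4 kcal/mol below the complex of the two partners; C7-C5 is 1.64 Å long (bond order 0.93), C3-C1 is 1.60 Å long (0.97).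

From the point at 97% of that stretch the energy has 15.8 kcal/mol yet to fall to the minimum at the product end of the path. The step as a whole has a -78.2 kcal/mol reaction energy at B3LYP-D3(BJ)/def2-SVP in the gas phase, in electronic energy, between the minima at the two ends of the path.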